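`COC[C@@:2]1(C)[O:8][O:6][O:7][CH2:5]1`

Two bonds have to break, C5-C2 and O6-O8, and no new pair of atoms gets joined: `COC[C@@:2]1(C)[O:8][O:6][O:7][CH2:5]1>>[O+:7]([O-:6])=[CH2:5].COC[C:2](C)=[O:8]`. As drawn, from left to right, this step is a cycloreversion of a primary ozonide to a carbonyl oxide and a carbonyl compound. The reactant, `COC[C@:2]1(C)[CH2:5][O:7][O:6][O:8]1`, is a five-membered ring of C2, O8, O6, O7 and C5, with three oxygens in a row and O6 in the middle. C5 is a methylene carbon joined to C2 and O7. C2 is a stereocentre and carries a methyl group and a methoxymethyl group, besides O8 and C5. With both ring bonds gone, the ring opens into two molecules. C5-O7 rises to a double bond, and O8-C2 rises to a double bond. In `[CH2:5]=[O+:7][O-:6]`, the methylene end sits on O7, which bears a formal plus charge, and O6 bears a formal minus charge. The other product, `COC[C:2](C)=[O:8]`, is a ketone with O8 as its carbonyl oxygen on C2. Both barriers are electronic energies in the gas phase, counted from the reactant at its lowest located minimum, on geometries from B3LYP-D3(BJ)/def2-SVP. Between B3LYP-D3(BJ)/def2-SVP and B3LYP-D3(BJ)/def2-TZVP this step's barrier moves by +0.4 kcal/mol: from 17.9 kcal/mol to 18.3 kcal/mol. Eight of ten of the 31 steps of its class computed alike show a move between -0.2 kcal/mol and +1.3 kcal/mol, with a median of +0.5 kcal/mol: this step lies inside that span. A small median move, +0.5 kcal/mol: the allowance is what to mind; for a next step computed alike expect the barrier at B3LYP-D3(BJ)/def2-TZVP within 0.8 kcal/mol of its barrier at B3LYP-D3(BJ)/def2-SVP plus the class's median: in the class itself that held for eight of ten or more of the steps. This step itself: 17.9 kcal/mol at B3LYP-D3(BJ)/def2-SVP against 18.3 kcal/mol at B3LYP-D3(BJ)/def2-TZVP, 0.4 kcal/mol apart; with the median added 18.4 kcal/mol, 0.1 kcal/mol apart: within the allowance. This step is one of the 31 steps counted.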